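The bonds that have to break in `CN(C)[C@@H]1C[C@H:6]2[N:8]=[N:7][C@:9]1(C)[N:5]=[N:3]2>>CN(C)[C@@H]1C[CH:6]=[N:8][N:7]=[C:9]1C.[N:3]#[N:5]` are C9-N5 and N3-C6; every other change is a change of order between atoms already joined.

The step drawn here, read from left to right, is a retro-Diels-Alder loss of dinitrogen from the bicyclic adduct of an azine and an alkene.

What is the reactant? `CN(C)[C@@H]1C[C@H:6]2[N:8]=[N:7][C@:9]1(C)[N:5]=[N:3]2` is a bicycle with two bridgehead carbons, C6 and C9, linked by three bridges of two atoms each. C6 bears a hydrogen and C9 a methyl group. In one bridge, N3 stands on C6 and N5 on C9, with a double bond between the two nitrogens. In the second, N8 stands on C6 and N7 on C9, again joined by a double bond. The third bridge is carbon: a methylene group on C6, and on C9 a ring carbon bearing a hydrogen and the dimethylamino group.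

What leaves? N3 and N5 depart as `[N:3]#[N:5]`, and N5-N3 rises to a triple bond.

What remains? The product `C[C:9]1=[N:7][N:8]=[CH:6]C[C@H]1N(C)C` is a six-membered ring. In it C9-N7 and C6-N8 rise to double bonds, and N8-N7 drops to a single bond. C6 now bears one hydrogen beside its double bond, and C9 the methyl group beside its own.

Counted from the reactant at its lowest located minimum: electronic energies, gas phase, geometries from B3LYP-D3(BJ)/def2-SVP throughout.

The barrier of this step: 12.5 kcal/mol at M06-2X/def2-TZVP; 13.9 kcal/mol at ωB97M-V/def2-TZVP; the move, +1.4 kcal/mol.

That move has a median of +1.3 kcal/mol in its class (376 steps computed alike) and runs from +1.2 kcal/mol to +1.5 kcal/mol in eight of ten: this step lies inside that span.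

What carries over to a next step computed alike is the barrier at M06-2X/def2-TZVP plus the class's median, with an allowance of 0.2 kcal/mol, as an estimate of the barrier at ωB97M-V/def2-TZVP: eight of ten or more of the counted steps lay inside.

If nothing is added, this step's barrier at M06-2X/def2-TZVP is 1.4 kcal/mol off the one at ωB97M-V/def2-TZVP; with the median added the sum reads 13.8 kcal/mol and misses by 0.1 kcal/mol: within the allowance.

This step is itself among the 376 steps counted.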